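Look at the step on the board with me: `CCC[C:4]#[N+:1][CH-:3]/[C:7](C(F)(F)F)=[N:5]/C>>CCC[c:4]1[n:1][cH:3][c:7](C(F)(F)F)[n:5]1C`. As drawn, from left to right, this step is a ring closure of a C-imidoyl nitrile ylide to an imidazole.

Which groups sit on the two atoms that meet? In the open chain of the reactant, C4 carries a propyl group at one end and N5 carries a methyl group at the other. Next to N5 stands C7, which bears a trifluoromethyl group, and C3 bears a single hydrogen. What do you see in the way of charges? The reactant is drawn with a formal plus on N1 and a formal minus on C3. Now trace the chain from end to end: it runs C4, N1, C3, C7, N5, with a triple bond at C4-N1 and a double bond at C7-N5. And on the right-hand side? You have one molecule with no formal charges, an imidazole, whose five-membered ring carries propyl, methyl and trifluoromethyl groups. What is new on the product side? The bond C4-N5 forms, and it closes the ring. What is gone? No bond breaks. Write the ring with localised double bonds and you can read off what happens to the bonds already there: C4-N1 drops to a double bond, C3-C7 rises to a double bond, and C7-N5 drops to a single bond.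

Energies, geometries and harmonic frequencies alike come from B3LYP-D3(BJ)/def2-SVP, gas phase; both reaction energies are differences between the reactant and the product, each at its lowest located minimum, product side less reactant side; throughout this class one molecule becomes another; each species counts as an ideal gas at 1 atm, 298.15 K; what is called the entropy term is minus the temperature times the change of entropy: plus where entropy is lost, minus where it is gained. The correction of this step is +3.9 kcal/mol: its reaction energy is -61.6 kcal/mol in electronic energy and -57.7 kcal/mol in free energy. By itself the entropy term is +1.9 kcal/mol: no molecule is gained or lost, so almost none of the free motion becomes vibration, or vibration free motion; zero-point energy and thermal enthalpy make up the other +2.0 kcal/mol of the correction. Over 17,607 computed steps of every class in which one molecule becomes another (up to 26 non-hydrogen atoms), the corrections have their median at +0.1 kcal/mol; -1.6 kcal/mol to +3.1 kcal/mol holds four in five; a step of an unknown class can go by the rule by the count of molecules: its electronic reaction energy alone, with a margin of 3.0 kcal/mol. In this class by itself 77 steps are counted: a median correction of +4.9 kcal/mol, with four in five from +3.8 kcal/mol to +5.8 kcal/mol; this step's own correction lies inside that range. For a further step of the class: add 4.9 kcal/mol to its electronic reaction energy to obtain the one in free energy; margin 1.1 kcal/mol, that range's farthest reach from its median, which covers at least four in five of the counted steps; such a margin covers the correction alone and says nothing of how accurate either reaction energy is. Here the rule by the count of molecules leaves -61.6 kcal/mol as it stands, and the calculation gives -57.7 kcal/mol: a gap of 3.9 kcal/mol, outside that rule's margin of 3.0 kcal/mol. The class's rule yields -61.6 kcal/mol plus 4.9 kcal/mol, that is -56.7 kcal/mol, and leaves 1.0 kcal/mol to the computed -57.7 kcal/mol: inside the class's margin of 1.1 kcal/mol; the nearer estimate is the class's. B3LYP-D3(BJ)/def2-SVP puts this step's electronic reaction energy too high: on the same geometries ωB97M-V/def2-TZVP gives -69.8 kcal/mol.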